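What does swapping the group on the carbon that gives up its hydrogen do to the barrier of a hydrogen shift onto a chlorine-bearing carbon?

The dimethoxymethyl case, as drawn: `COC(OC)[CH2:5][C:1]Cl>>COC(OC)/[CH:5]=[CH:1]\Cl`. In the reactant, C1 has two bonds, one to chlorine and one to C5. H5 moves from C5 to C1: H5-C1 forms, H5-C5 breaks, and C5-C1 rises to a double bond. The second member is `CC(C)CC[C]Cl`, going the same way to `CC(C)C/C=C\Cl`.

The one change is the group on C5: dimethoxymethyl in one member, isobutyl in the other. Note for later: this group sits directly on a reacting atom, the carbon where H5-C5 breaks, and no bond inside the group changes as drawn. In dimethoxymethyl, two oxygens sit on the carbon attached to C5; in isobutyl, that carbon carries only carbon and hydrogen.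

Open questions: does the barrier move, and which way? Does the swap show at H5-C5, on the substituted carbon, or at H5-C1, on the carbon receiving the hydrogen? Does the charge on C5 differ? Where does each step end?

Unless something else is named, barriers are counted from the reactant at its lowest located minimum and given in electronic energy, in the gas phase, at ωB97M-V/def2-TZVP//B3LYP-D3(BJ)/def2-SVP. For the barrier itself, going from the dimethoxymethyl member to the isobutyl member lowers the barrier in electronic energy above the reactant at its lowest located minimum at ωB97M-V/def2-TZVP//B3LYP-D3(BJ)/def2-SVP in the gas phase by 4.3 kcal/mol, from 11.5 kcal/mol to 7.2 kcal/mol.

Now the two transition states, side by side. The bond orders are of Wiberg's kind, in the IAO basis and the charges are IAO charges, at B3LYP-D3(BJ)/def2-SVP. Start at C5, the atom carrying the group. The optimised structures have C5 with a charge of -0.15 e at the transition state of the dimethoxymethyl member, next to C5 with a charge of -0.13 e at the transition state of the isobutyl member.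

The two bonds to H5 come next. Here H5-C1 at the transition state of the dimethoxymethyl member, 1.33 Å, and H5-C5, 1.30 Å, are about the same, while H5-C5 at the transition state of the isobutyl member, 1.29 Å, is shorter than H5-C1, 1.35 Å. Set side by side, the two members are about the same in the H5-C1 distance, the H5-C5 distance, the charge on H5 and the charge on C1, all at the transition state. Along the path, the transition state is central in both members.

Where do the two steps end? Both finish as drawn, with chlorine still on C1 and a double bond between C5 and C1. For the end point, the reaction energy in electronic energy between the reactant and the product, each at its lowest located minimum at ωB97M-V/def2-TZVP//B3LYP-D3(BJ)/def2-SVP in the gas phase for the dimethoxymethyl member, -57.4 kcal/mol, is higher than that for the isobutyl member, -60.0 kcal/mol.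

One final pair of barriers to keep beside the opening one: the barrier in electronic energy above the reactant at its lowest located minimum at B3LYP-D3(BJ)/def2-SVP in the gas phase for the isobutyl member, 8.2 kcal/mol, is lower than that for the dimethoxymethyl member, 11.8 kcal/mol.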